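Start with what sits on the reacting atoms in `CC[C:4](C)=[N+:8]=[N-:3].COC[C:9]#[CH:2]>>CC[C@@:4]1(C)[N:8]=[N:3][C:9](COC)=[CH:2]1`. C4, the diazo carbon, carries an ethyl group and a methyl group. C9, one end of the alkyne, carries a methoxymethyl group, and C2, the other end, carries one hydrogen. The step drawn here, read from left to right, is a 1,3-dipolar cycloaddition of a diazo compound to an alkyne. The left side has two molecules. One is the diazo compound, a chain of three atoms, C4, N8 and N3, with a formal plus charge on the middle nitrogen N8 and a formal minus charge on the end nitrogen N3. The other is a small ether whose carbon chain ends in a carbon-carbon triple bond, C2-C9, with the hydrogen at the open end. The right side has one molecule, `CC[C@:4]1(C)[CH:2]=[C:9](COC)[N:3]=[N:8]1`, a five-membered ring built from C4, N8, N3, C9 and C2, with no formal charges left. Two bonds form: C4-C2 joins the diazo carbon to the alkyne carbon that bears the hydrogen, and N3-C9 joins the end nitrogen to the alkyne carbon that bears the side chain. In the same step C4-N8 drops to a single bond, and C2-C9, a triple bond on the left, is a double bond in the ring. C4 is a stereocentre in the product, drawn as one of its two mirror forms. A single level serves throughout, B3LYP-D3(BJ)/def2-SVP in the gas phase, for geometries and harmonic frequencies too; for both reaction energies the reactant side's energy is taken off the product side's: a difference between the separate, relaxed molecules of the two sides; throughout this class two molecules become one. In electronic energy the reaction energy is -58.5 kcal/mol, with zero-point energy -54.0 kcal/mol: this step's correction comes to +4.5 kcal/mol. Zero-point energy is what vibrations hold even at absolute zero; two molecules end as one, so free motion has turned into further vibrations, and the product side holds more zero-point energy. Over 22,029 computed steps of every class in which two molecules become one (up to 28 non-hydrogen atoms), the correction has a median of +4.5 kcal/mol, and four in five lie between +3.4 kcal/mol and +5.6 kcal/mol; where no class is known, add 4.5 kcal/mol to the electronic reaction energy and keep a margin of 1.1 kcal/mol. That margin comes from the classes counted, most of them cycloadditions, and holds less often outside them. In this one class 479 steps are counted: median correction +4.5 kcal/mol, four fifths of them between +3.7 kcal/mol and +5.4 kcal/mol; this step's own correction lies inside that range. The class's rule gives a further step's reaction energy with zero-point energy as its electronic reaction energy plus 4.5 kcal/mol, give or take 0.9 kcal/mol (how far that range reaches from its median); such a margin covers the correction alone and says nothing of how accurate either reaction energy is. On this step the rule by the count of molecules gives -54.0 kcal/mol, which is the computed value to the tenth. The class's rule on this step: -58.5 kcal/mol plus 4.5 kcal/mol gives -54.0 kcal/mol, which is the computed value to the tenth; of the two rules neither lands nearer.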